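`c1cc(/[CH:3]=[CH:7]/[CH2:4][O:8][CH:5]=[CH2:6])co1`

The ring to keep in view is the one the reacting atoms make at the saddle point: six atoms, C3, C7, C4, O8, C5 and C6, in a chair, in the step `c1cc(/[CH:3]=[CH:7]/[CH2:4][O:8][CH:5]=[CH2:6])co1>>c1cc([C@H:3]([CH2:6][CH:5]=[O:8])[CH:7]=[CH2:4])co1`. Without labels, the reactant is `C=COC/C=C/c1ccoc1` and the product is `C=C[C@@H](CC=O)c1ccoc1`. As drawn, from left to right, this step is a Claisen-type [3,3]-sigmatropic rearrangement of an allyl vinyl or allyl aryl ether, sulfide or amine.

Note to self: walk along the reactant's chain atom by atom. C3 carries one hydrogen and the furan ring, and it is doubly bonded to C7. C7 carries one hydrogen and is singly bonded to C4, a methylene carbon. C4 is bonded to the ether oxygen O8. O8 is bonded to C5, which carries one hydrogen and is doubly bonded to C6, a terminal methylene carbon. So the reactant is an ether with an allyl arm and a vinyl arm on O8. The double bond of the allyl arm is drawn trans, with the furan ring and C4 on opposite sides of it.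

The furan is a five-membered ring of four carbons and one oxygen. It is joined to C3 through its beta position, one carbon removed from the ring oxygen, and it is drawn unchanged in the product. Apart from the furan, only hydrogens sit on the reacting carbons.

Now the bonds. One bond forms: C6-C3, a new bond between the terminal carbon of the vinyl arm and the carbon bearing the furan. One bond breaks: O8-C4, the carbon-oxygen bond of the allyl arm. Four others change order. C5-O8 rises to a double bond, and so does C4-C7. C6-C5 drops to a single bond, and so does C7-C3.

Reading the product: C5 is now an aldehyde carbon, with O8 as its carbonyl oxygen, and C6 is a methylene carbon between C5 and C3. C7 and C4 make up a vinyl group on C3. C3 bears four different groups, namely hydrogen, the furan ring, that vinyl group and the chain through C6, and it is drawn as a stereocentre of one configuration. Reactant and product are isomers.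

Energies are electronic, at B3LYP-D3(BJ)/def2-SVP in the gas phase, counted from the minimum at the reactant end of the path; how far a bond has come means the share made of its change in Wiberg bond order between the path's two ends. This step's barrier is 26.5 kcal/mol and its reaction energy -11.0 kcal/mol. The saddle point in numbers: C6-C3 2.39 Å (bond order 0.29) and O8-C4 2.01 Å (bond order 0.37). On the mean the two forming and breaking bonds have come 45% of their way at the saddle point; the 2,117 steps of its class computed alike show a median of 44%, eight of ten between 37% and 54%: this step lies inside that span. Halved at the median of their reaction energies, -16.3 kcal/mol, these steps show a median of 41% at the saddle points of the more downhill half and of 46% in the other half: in this class the bonds have come less far at the saddle points of the more downhill steps; this step is of the less downhill half. Three classes computed alike, in the order of their median reaction energies, each with that median and with the median of how far the bonds have come at its saddle points: 65 steps of the kind a loss of carbon dioxide from a dioxazolone to an isocyanate (the Lossen type): -46.0 kcal/mol, 45%; this step's own class, 2,117 steps: -16.3 kcal/mol, 44%; 284 steps of the kind a four-electron ring opening of a 1-azetine: -6.2 kcal/mol, 46%. Eight of ten or more of the steps of this step's class keep within 10 points of its median; allow for as much on a next step of the class; less far the more downhill that next step is.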